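`C[C:3]#[N+:4][S-:5].C[C:6]1=[CH:1]CCC1=O>>C[C:3]1=[N:4][S:5][C@@:6]2(C)C(=O)CC[C@@H:1]12`

`[CH:3]#[N+:4][S-:5].C[C:6]1=[CH:1]CCC1=O>>C[C@:6]12C(=O)CC[C@H:1]1[CH:3]=[N:4][S:5]2`

The two reactions drawn here belong to one class: read from left to right, each is a 1,3-dipolar cycloaddition of a nitrile sulfide to an alkene.

In the methyl member and the hydrogen member alike, the alkene partner is one and the same molecule: a cyclopentenone, a five-membered ring ketone whose ring double bond joins C6 and C1. C6 stands next to the carbonyl carbon and carries a methyl group of its own, and C1 carries one hydrogen. The other partner is a nitrile sulfide, the chain C3, N4, S5, with a triple bond C3-N4, a formal positive charge on N4 and a formal negative charge on S5. In both reactions two bonds form, C3-C1 and S5-C6. C3-N4 drops to a double bond and C1-C6 drops to a single bond, and no connection between atoms is lost. The one group that is changed sits on C3: a methyl group in the methyl member, a hydrogen atom in the hydrogen member. It is bonded directly to a reacting atom, and it stays on C3 in the product. Each product is bicyclic: a new five-membered ring of C3, N4, S5, C6 and C1 is fused at C1 and C6 to the carbocycle, which keeps its ketone.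

Which barrier is the lower is said only for gaps over 1.0 kcal/mol; the numbers compared are electronic energies at B3LYP-D3(BJ)/def2-SVP; a barrier means, for both members, the height above the separated molecules; the energies in both media rest on the geometries optimised in the gas phase.

For the methyl member the barrier in the gas phase is 4.4 kcal/mol, for the hydrogen member it is 4.0 kcal/mol; at 0.4 kcal/mol apart the two are too close to call.

In a conductor-like polarizable continuum model of acetonitrile one finds a barrier of 7.2 kcal/mol for the methyl member and of 5.9 kcal/mol for the hydrogen member: the two lie 1.3 kcal/mol apart, and the hydrogen member has the lower barrier.

The change from the gas phase to the conductor-like model of acetonitrile moves the methyl member's barrier by +2.8 kcal/mol and the hydrogen member's by +1.9 kcal/mol; the hydrogen member's barrier less the methyl member's makes a gap of -0.4 kcal/mol before the change and of -1.3 kcal/mol after, a move of 0.9 kcal/mol.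

Over 522 counted pairs, made of 364 reactions of this class, a single barrier moves by a median of 2.9 kcal/mol, the gap of a pair by a median of 0.6 kcal/mol, signs left aside; eight of ten gaps stay within 1.2 kcal/mol; 284 of the pairs have a gap that is called in the gas phase: in the conductor-like model of acetonitrile the order is kept in 235 of these, turned round in 1 and too close to call in 48; this pair is among those counted.

When a further pair of the class is taken up, the gap in the conductor-like model of acetonitrile is usually found within 1.2 kcal/mol of the gap in the gas phase; against a gap's 0.6 kcal/mol, a barrier's own median move is 2.9 kcal/mol: twice as much or more; how true the continuum model is lies outside these numbers.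

The gap of this pair moves by 0.9 kcal/mol, which lies within the 1.2 kcal/mol that covers eight cases of ten; the order of the two is too close to call in the gas phase and called in the conductor-like model of acetonitrile, with the hydrogen member the lower.

How often such an estimate holds was counted on some computed cases of the class; for further cases it may hold less often.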